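What does swapping the acetyl group for a dimethylcarbamoyl group do to this ring closure?

Let us begin with the drawing, `CN(C)C(=O)[CH:9]=[N+:6]=[N-:4].C[C:8]#[C:7]CO>>CN(C)C(=O)[C@@H:9]1[N:6]=[N:4][C:8](C)=[C:7]1CO`, which shows the dimethylcarbamoyl member. The acetyl member starts from `CC(=O)[CH:9]=[N+:6]=[N-:4]`, and both members share the partner `C[C:8]#[C:7]CO`. Look at C9: it carries one hydrogen, the varied carbonyl group and the double bond to N6. On the partner, C8 bears a methyl group and C7 bears a hydroxymethyl group. Two bonds form, C9-C7 and N4-C8, and they close a ring of five atoms. C9-N6 drops to a single bond, and C7-C8 is drawn triple in the partner and double in the ring.

The varied group stands directly on C9, an atom that gains a bond. Its carbonyl carbon carries a methyl group in one member and a dimethylamino group in the other. That leaves three questions. How high is the barrier in each member? What happens at the reacting atoms in each transition state? Where does the step end?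

For all the energies from here on, unless the sentence names something else, read every energy as electronic energy at ωB97M-V/def2-TZVP on geometries from B3LYP-D3(BJ)/def2-SVP in the gas phase and every barrier as measured from the separated molecules. Now the barrier. In the calculation, from the acetyl member to the dimethylcarbamoyl member the barrier in electronic energy above the separated molecules at ωB97M-V/def2-TZVP//B3LYP-D3(BJ)/def2-SVP in the gas phase goes up by 1.9 kcal/mol, from 15.5 kcal/mol to 17.4 kcal/mol.

Take each transition state in turn. In the dimethylcarbamoyl member the reacting atoms form a ring of five atoms, and the carbonyl group on C9 is s-trans, its oxygen on the side of its bond to C9 away from the double bond C9-N6. In the acetyl member the reacting atoms form a ring of five atoms, and the carbonyl group on C9 is s-trans.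

The group sits on C9, so begin with the bond that forms there: how far has C9-C7 come? Then go to the bond that forms at the terminal nitrogen: how far has N4-C8 come, and what charges sit on C9, N4, C7 and C8? For these quantities, bond orders are Wiberg bond orders in the IAO basis and charges are IAO charges, at B3LYP-D3(BJ)/def2-SVP. Set side by side, the two members are about the same in the mean share of their change in bond order that the two forming bonds have made, the charge on C9, the charge on N4, the charge on C7, the charge on C8 and the synchronicity, all at the transition state. As for the place on the path, the transition state is early in both members.

Where does the step end? The reaction energy in electronic energy between the separate, relaxed molecules of the two sides at ωB97M-V/def2-TZVP//B3LYP-D3(BJ)/def2-SVP in the gas phase for the dimethylcarbamoyl member, -55.1 kcal/mol, is lower than that for the acetyl member, -52.8 kcal/mol.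

The calculation that supplied the geometries has its own barriers, and there the barrier in electronic energy above the separated molecules at B3LYP-D3(BJ)/def2-SVP in the gas phase for the acetyl member, 9.1 kcal/mol, and that for the dimethylcarbamoyl member, 9.3 kcal/mol, are about the same.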